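`FC(F)(F)[C:6]1=[C:7](Br)[CH2:4][C:5](=[O:2])[CH2:3]1`

C4-C5 and C3-C5 are the two bonds that have to break in `FC(F)(F)[C:6]1=[C:7](Br)[CH2:4][C:5](=[O:2])[CH2:3]1>>[O+:2]#[C-:5].FC(F)(F)[C:6]([C:7](Br)=[CH2:4])=[CH2:3]`. The drawing joins no pair of atoms that was apart before, and what is made here is made from bonds already in place. C4-C7 rises to a double bond, C6-C3 rises to a double bond and C5-O2 rises to a triple bond, while C7-C6 drops to a single bond. C5 leaves the five-membered ring with O2 still on it, as carbon monoxide. The bromine stays on C7 and the trifluoromethyl group stays on C6. As drawn, from left to right, this step is a cheletropic loss of carbon monoxide from a cyclic ketone to a diene.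

What has to be known before this step can be judged? How high is the saddle point between the ring and the two products, and how far does that number differ from level to level?

The geometries come from one place: the saddle point and the minima on both sides were optimised at B3LYP-D3(BJ)/def2-SVP, and every other level is a single point on those geometries. Any number needs its terms fixed: what follows is electronic energy at B3LYP-D3(BJ)/def2-SVP in the gas phase wherever nothing else is named, with each barrier counted from the reactant at its lowest located minimum. On these terms the calculation finds a barrier of 55.1 kcal/mol in electronic energy above the reactant at its lowest located minimum at B3LYP-D3(BJ)/def2-SVP in the gas phase.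

Is that figure tied to its level? Three single points put the question to the same saddle point. The first brings a barrier of 62.4 kcal/mol in electronic energy above the reactant at its lowest located minimum at PBE0-D3(BJ)/def2-SVP//B3LYP-D3(BJ)/def2-SVP in the gas phase. The second brings a barrier of 63.6 kcal/mol in electronic energy above the reactant at its lowest located minimum at ωB97X-D/def2-SVP//B3LYP-D3(BJ)/def2-SVP in the gas phase. The third brings a barrier of 56.4 kcal/mol in electronic energy above the reactant at its lowest located minimum at ωB97M-V/def2-TZVP//B3LYP-D3(BJ)/def2-SVP in the gas phase.

Now the two sides of the step. With carbon monoxide and the diene apart and relaxed, what separates them from the ketone? The calculation has a 29.9 kcal/mol reaction energy in electronic energy between the separate, relaxed molecules of the two sides at B3LYP-D3(BJ)/def2-SVP in the gas phase and, from the first single point, a 40.4 kcal/mol reaction energy in electronic energy between the separate, relaxed molecules of the two sides at PBE0-D3(BJ)/def2-SVP//B3LYP-D3(BJ)/def2-SVP in the gas phase. The other two single points bring a 34.5 kcal/mol reaction energy in electronic energy between the separate, relaxed molecules of the two sides at ωB97X-D/def2-SVP//B3LYP-D3(BJ)/def2-SVP in the gas phase and a 24.4 kcal/mol reaction energy in electronic energy between the separate, relaxed molecules of the two sides at ωB97M-V/def2-TZVP//B3LYP-D3(BJ)/def2-SVP in the gas phase.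

How large is each gap between a single point and the level of the geometry, for the barrier? In electronic energy in the gas phase, the change from B3LYP-D3(BJ)/def2-SVP to PBE0-D3(BJ)/def2-SVP//B3LYP-D3(BJ)/def2-SVP raises the barrier, counted from the reactant at its lowest located minimum, by 7.3 kcal/mol. Next, in electronic energy in the gas phase, the change from B3LYP-D3(BJ)/def2-SVP to ωB97X-D/def2-SVP//B3LYP-D3(BJ)/def2-SVP raises the barrier, counted from the reactant at its lowest located minimum, by 8.5 kcal/mol. Finally, in electronic energy in the gas phase, the change from B3LYP-D3(BJ)/def2-SVP to ωB97M-V/def2-TZVP//B3LYP-D3(BJ)/def2-SVP raises the barrier, counted from the reactant at its lowest located minimum, by 1.3 kcal/mol.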